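Notes to self on this ring, `FC(F)[C:2]1=[CH:9][CH2:5][N:3]=[N:1][CH2:7]1`, and the loss of nitrogen from it. Start with the drawing. The ring has six atoms: C2, C9, C5, N3, N1 and C7, in that order. N1 and N3 are joined by a double bond, and each nitrogen has a methylene carbon beside it: C5 on N3, C7 on N1. C2 carries the difluoromethyl group and no hydrogen, and it stands directly next to C7. C5 is separated from C2 by C9, which carries one hydrogen and is double-bonded to C2. No atom has a formal charge.

The products are `[CH2:5]=[CH:9][C:2](=[CH2:7])C(F)F` and `[N:3]#[N:1]`. Two bonds break: C5-N3 and C7-N1. C5-C9 rises to a double bond, C2-C7 rises to a double bond, C9-C2 drops to a single bond, and N1-N3 rises to a triple bond.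

The saddle point for this step and the minima on both sides were optimised at B3LYP-D3(BJ)/def2-SVP in gas phase. Every other level here is a single point on those structures. Reminder to self: a barrier in a paper is a barrier at some level. What does removing the dispersion term do to the barrier of this one saddle point? What does a change of basis set do? What do the levels with another functional do? And how high is the barrier at each level?

Convention for these notes: the level is B3LYP-D3(BJ)/def2-SVP in the gas phase and the energies are given in electronic energy, unless something else is named; a barrier is counted from the reactant at its lowest located minimum.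

The dispersion term comes up for inspection ahead of the rest.
At B3LYP-D3(BJ)/def2-SVP, in electronic energy, the D3(BJ) dispersion term moves the barrier, counted from the reactant at its lowest located minimum, by 0.1 kcal/mol, which counts as about the same. Two changes of basis set come next. In electronic energy in the gas phase, the change from B3LYP-D3(BJ)/def2-SVP to B3LYP-D3(BJ)/6-31G(d)//B3LYP-D3(BJ)/def2-SVP moves the barrier, counted from the reactant at its lowest located minimum, by 0.9 kcal/mol, which counts as about the same. Then the second basis set: in electronic energy in the gas phase, the change from B3LYP-D3(BJ)/def2-SVP to B3LYP-D3(BJ)/def2-TZVP//B3LYP-D3(BJ)/def2-SVP lowers the barrier, counted from the reactant at its lowest located minimum, by 1.3 kcal/mol. Two levels with another functional remain. In electronic energy in the gas phase, the change from B3LYP-D3(BJ)/def2-SVP to PBE0-D3(BJ)/def2-TZVP//B3LYP-D3(BJ)/def2-SVP raises the barrier, counted from the reactant at its lowest located minimum, by 2.8 kcal/mol. And for the last one, in electronic energy in the gas phase, the change from B3LYP-D3(BJ)/def2-SVP to ωB97X-D/def2-TZVP//B3LYP-D3(BJ)/def2-SVP raises the barrier, counted from the reactant at its lowest located minimum, by 4.2 kcal/mol.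

Those were shifts. Now the heights themselves, level by level, in the same order. Keeping the structures of the saddle point and of the minima on both sides as B3LYP-D3(BJ)/def2-SVP gave them, the barrier in electronic energy above the reactant at its lowest located minimum in the gas phase is 10.1 kcal/mol at B3LYP-D3(BJ)/def2-SVP, 10.2 kcal/mol at B3LYP/def2-SVP, 9.2 kcal/mol at B3LYP-D3(BJ)/6-31G(d), 8.9 kcal/mol at B3LYP-D3(BJ)/def2-TZVP, 13.0 kcal/mol at PBE0-D3(BJ)/def2-TZVP and 14.4 kcal/mol at ωB97X-D/def2-TZVP.

One thing remains open: what does the step as a whole come to, from the ring to the two separate products, at each of these levels? For the geometry's own level the calculation gives a reaction energy of -30.2 kcal/mol in electronic energy between the separate, relaxed molecules of the two sides at B3LYP-D3(BJ)/def2-SVP in the gas phase. With the dispersion term removed, the entry is a reaction energy of -33.8 kcal/mol in electronic energy between the separate, relaxed molecules of the two sides at B3LYP/def2-SVP//B3LYP-D3(BJ)/def2-SVP in the gas phase. The two changes of basis set give a reaction energy of -28.8 kcal/mol in electronic energy between the separate, relaxed molecules of the two sides at B3LYP-D3(BJ)/6-31G(d)//B3LYP-D3(BJ)/def2-SVP in the gas phase and a reaction energy of -35.4 kcal/mol in electronic energy between the separate, relaxed molecules of the two sides at B3LYP-D3(BJ)/def2-TZVP//B3LYP-D3(BJ)/def2-SVP in the gas phase. The two levels with another functional give a reaction energy of -25.7 kcal/mol in electronic energy between the separate, relaxed molecules of the two sides at PBE0-D3(BJ)/def2-TZVP//B3LYP-D3(BJ)/def2-SVP in the gas phase and a reaction energy of -32.8 kcal/mol in electronic energy between the separate, relaxed molecules of the two sides at ωB97X-D/def2-TZVP//B3LYP-D3(BJ)/def2-SVP in the gas phase.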